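A forecaster handed these structures would ask first what the two molecules should do to one another. The drawing is this: `COC(=O)[CH-:3][N+:2](=O)[O-].N#C/[CH:6]=[CH:7]/C#N>>COC(=O)[C@@H:3]([N+:2](=O)[O-])[C@H:6](C#N)[CH:7]=C=[N-]`. The step drawn here, read from left to right, is a conjugate addition to an unsaturated nitrile. Partner A is `COC(=O)[CH-:3][N+:2](=O)[O-]`, which bears N2 and C3, and partner B is `N#C/[CH:6]=[CH:7]/C#N`, which bears C6 and C7.

What can be read off before any calculation? In partner A, C3 carries the formal negative charge, and it bears the ester group and, through C3-N2, the nitro group. In partner B, C6-C7 is drawn as a double bond, with a cyano group on each of its two carbons. On the right of the arrow, C3-C6 is the new bond, C6-C7 drops to a single bond, the bond from C7 to its cyano carbon rises to a double bond, that group's carbon-nitrogen triple bond drops to a double bond, and the formal negative charge stands on the nitrogen of the cyano group on C7. No bond is drawn as breaking.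

What, then, should such a step cost? The forecaster reasoned that the nitro and ester groups should stabilise the carbanion heavily, and it argued that this should raise the intrinsic barrier. The forecaster thought that C3 would have to give up some of its delocalisation as it pyramidalised toward the new bond. The forecaster judged the alkene an excellent acceptor, and it reasoned that two cyano groups should make C6 strongly electrophilic. The forecaster expected a moderate driving force, since the reactant anion should already be comfortable. The forecaster concluded with one figure for the barrier.

And what should the transition state look like? The forecaster assumed a step close to thermoneutral, and it concluded that the transition state should be central. The forecaster expected the alkene to be only partly pyramidalised there, and it inferred a length for C3-C6 from that picture.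

Each of these claims needs its own test, so the sceptic begins with the plainest question. Is there a true saddle point for this bond at all? The optimised structure has a single imaginary frequency of 366i cm-1.

A length means little without a reference, and the reference here is the product. The path ends with C3-C6 measuring 1.59 Å at the product end of the path. And at the saddle point? The geometry there has C3-C6 measuring 1.88 Å at the transition state. The forecast of 2.25 Å for C3-C6 came out 0.37 Å too long.

Lengths alone leave open how much bonding exists, so bond orders come next. Charges are IAO charges and bond orders are Wiberg bond orders in the IAO basis, at B3LYP-D3(BJ)/ma-def2-SVP (with p functions on hydrogen). The new bond appears as C3-C6 with a bond order of 0.56 at the transition state, and C3-C6 has covered 63% of the way to its product bond order. The neighbouring bonds have to be read as well: the same structure has C6-C7 with a bond order of 1.27 and C3-N2 with a bond order of 1.04. As to the position of the saddle point along the path, the blind forecast that the transition state would be central does not hold: this is a late transition state.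

How much charge has crossed between the partners at this point? Partner A has given up 0.56 e of charge at the transition state, and partner B has taken up 0.56 e of charge at the transition state.

What remains is the energy, and its terms must be fixed before any figure is trusted: unless something else is named, an energy here is a free energy (low modes after Grimme, 1 M) at ωB97M-V/def2-TZVP on geometries from B3LYP-D3(BJ)/ma-def2-SVP (with p functions on hydrogen) in a conductor-like polarizable continuum model of dimethyl sulfoxide, and a barrier is counted from the complex of the two partners; the geometries were optimised in that medium too. What does it cost to bend each partner into its saddle-point shape? The electronic distortion energy of partner B at B3LYP-D3(BJ)/ma-def2-SVP (with p functions on hydrogen) in a conductor-like polarizable continuum model of dimethyl sulfoxide, 15.5 kcal/mol, is larger than that of partner A, 10.4 kcal/mol. And what comes back from their contact? The calculation assigns an electronic interaction energy of -18.7 kcal/mol between the two distorted partners at the transition state at B3LYP-D3(BJ)/ma-def2-SVP (with p functions on hydrogen) in a conductor-like polarizable continuum model of dimethyl sulfoxide.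

How do the two ends of the path compare? The balance of the step is a reaction energy of 5.8 kcal/mol in free energy (low modes after Grimme, 1 M) between the minima at the two ends of the path at ωB97M-V/def2-TZVP//B3LYP-D3(BJ)/ma-def2-SVP (with p functions on hydrogen) in a conductor-like polarizable continuum model of dimethyl sulfoxide.

Only the height of the pass is left to ask about. One way of counting yields a 7.3 kcal/mol barrier in electronic energy above the separated molecules at B3LYP-D3(BJ)/ma-def2-SVP (with p functions on hydrogen) in a conductor-like polarizable continuum model of dimethyl sulfoxide. The other way of counting yields a 12.8 kcal/mol barrier in free energy (low modes after Grimme, 1 M) above the complex of the two partners at ωB97M-V/def2-TZVP//B3LYP-D3(BJ)/ma-def2-SVP (with p functions on hydrogen) in a conductor-like polarizable continuum model of dimethyl sulfoxide. The blind forecast of 14.0 kcal/mol for the barrier in free energy (low modes after Grimme, 1 M) above the complex of the two partners at ωB97M-V/def2-TZVP//B3LYP-D3(BJ)/ma-def2-SVP (with p functions on hydrogen) in a conductor-like polarizable continuum model of dimethyl sulfoxide came out 1.2 kcal/mol too high, which counts as a hit.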